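Which bonds have to be made and broken in `Fc1cccc([C:3]2=[CH:1][CH2:9][CH2:6]2)c1>>Fc1cccc([C:3]([CH:1]=[CH2:9])=[CH2:6])c1`? C9-C6 breaks, and that is the one bond lost outright. C9-C1 rises to a double bond, C3-C6 rises to a double bond, and C1-C3 drops to a single bond. No bond forms between two atoms that were unconnected in the reactant.

The step drawn here, read from left to right, is an electrocyclic ring opening of a cyclobutene.

Where do these four bonds lie in the reactant? The four labelled carbons make up a four-membered ring, and going around it the order is C3, C1, C9, C6, then back to C3. The ring's one double bond is C1-C3. The bond that breaks, C9-C6, stands opposite it in the ring, and the two remaining ring bonds, C9-C1 and C3-C6, connect these two across the ring.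

What sits at the reacting atoms? C3 bears the aryl group, a six-membered benzene ring with a fluorine atom meta to the ring carbon bonded to C3. C1 bears one hydrogen. C9 and C6 are methylene carbons with two hydrogens each, and neither carries any substituent. The aryl group is the one substituent on the four-membered ring.

What is new in the product? The four-membered ring is gone, and the four carbons form an open chain running C6, C3, C1, C9. C6 and C9 are now its two methylene ends, and the aryl group stands on an inner carbon of the chain, C3.

Electronic energies in the gas phase, barriers from the reactant at its lowest located minimum; both levels on geometries from B3LYP-D3(BJ)/def2-SVP.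

From M06-2X/def2-TZVP to ωB97M-V/def2-TZVP this step's barrier goes from 37.1 kcal/mol to 37.1 kcal/mol: by 0.0 kcal/mol.

Eight of ten of the 208 steps of its class computed alike show a move between 0.0 kcal/mol and +0.9 kcal/mol, with a median of +0.3 kcal/mol: this step lies at the lower edge of that span.

Between M06-2X/def2-TZVP and ωB97M-V/def2-TZVP the class's median move is small, +0.3 kcal/mol: on a next step of this class computed alike it is the allowance that counts: 0.6 kcal/mol around the barrier at M06-2X/def2-TZVP with the median added, as in eight of ten or more of these steps.

For this step too the sum came within the allowance: 37.4 kcal/mol, 0.3 kcal/mol from its barrier at ωB97M-V/def2-TZVP.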